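Let us start with what the forecaster could see: the two structures and the bonds that change, along with the level and the medium, and it could see no number from the calculation. Here is the step on the board: `C[B:5](C)[C@@H:2]1[CH:4]=[CH:6][C:8](c2ccc(Br)cc2)=[CH:9]1>>C[B:5](C)[C@H:4]1[CH:2]=[CH:9][C:8](c2ccc(Br)cc2)=[CH:6]1`. As drawn, from left to right, this step is a [1,5]-sigmatropic shift of a boryl group around a cyclopentadiene ring. The two sides of this step are mirror images of one molecule, which a drawing without stereo marks does not show: the step is degenerate.

Let us read the drawing from the left. The ring has five carbons. C2 is the saturated ring carbon, it bears B5 with its two methyl groups, and it is joined to C4 and to C9. C4 is double-bonded to C6, C8 is double-bonded to C9, and C8 bears the bromophenyl group. On the right B5 sits on C4, C2 is double-bonded to C9, and C6 is double-bonded to C8. Reading across, B5-C4 forms and B5-C2 breaks. C2-C9 rises to a double bond and C6-C8 rises to a double bond, while C4-C6 drops to a single bond and C8-C9 drops to a single bond.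

The forecaster pictured B5 bridging C2 and C4 at the transition state. The forecaster reasoned that the empty p orbital on boron should take up electron density from the diene as the old bond loosens. The forecaster inferred that this should stabilise the bridge and ease the migration, and it guessed a barrier from there. The forecaster reasoned that the bromophenyl group should stand two bonds from the boron-bearing carbon on either side. It concluded that reactant and product should be essentially equal in energy. The forecaster argued that with no driving force in either direction the transition state should be symmetric and central. It reasoned that each partial bond to boron should be stretched past a normal single bond, and that the two should be equal in length.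

Now we turn to the calculation. We keep the drawing on the board and ask three things in turn: how long the two boron bonds are at the top of the path, how high the climb is, and what the ring bonds look like up there.

Boron starts out on C2, with a B5-C2 distance of 1.62 Å at the reactant end of the path, and ends up on C4, with a B5-C4 distance of 1.62 Å at the product end of the path. Between those two structures we find a B5-C4 distance of 1.80 Å at the transition state. The forecast of 1.90 Å for B5-C4 was 0.10 Å too long, which counts as a hit. The other bond of the pair shows a B5-C2 distance of 1.79 Å. The forecast of 1.90 Å for B5-C2 was 0.11 Å too long, which counts as a hit.

Next comes the energy. Energies are given in free energy (harmonic, 1 M) at ωB97M-V/def2-TZVP//B3LYP-D3(BJ)/def2-SVP in the gas phase, unless something else is named, and a barrier is counted from the minimum at the reactant end of the path. For the step as a whole the calculation gives a 0.0 kcal/mol reaction energy in free energy (harmonic, 1 M) between the minima at the two ends of the path at ωB97M-V/def2-TZVP//B3LYP-D3(BJ)/def2-SVP in the gas phase. The climb comes out as a 4.9 kcal/mol barrier in free energy (harmonic, 1 M) above the minimum at the reactant end of the path at ωB97M-V/def2-TZVP//B3LYP-D3(BJ)/def2-SVP in the gas phase. The blind forecast of 11.0 kcal/mol for the barrier in free energy (harmonic, 1 M) above the minimum at the reactant end of the path at ωB97M-V/def2-TZVP//B3LYP-D3(BJ)/def2-SVP in the gas phase was 6.1 kcal/mol too high.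

Now the bonds themselves. Charges are IAO charges and bond orders are Wiberg bond orders in the IAO basis, at B3LYP-D3(BJ)/def2-SVP. B5 holds a B5-C4 bond order of 0.52 at the transition state and a B5-C2 bond order of 0.52. Around the ring we read a C2-C9 bond order of 1.30 and a C4-C6 bond order of 1.30. The next two ring bonds carry a C6-C8 bond order of 1.39 and a C8-C9 bond order of 1.39. What of the two boron bonds on the way across? B5-C4 has made 54% of its change in bond order, and B5-C2 has made 46% of its change in bond order. The step carries a synchronicity of 0.93 at the transition state. On average the two forming and breaking bonds stand at 50% of their change in bond order at the transition state. The blind forecast that the transition state would be central holds: this is a central transition state.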